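Question: for the ring closure of `CN=C=NC(C)=C=O` to `C/N=c1/nc(C)c1=O`, how high is the barrier, how long is the forming bond at the saddle point, and where on the path does the transition state lie?

On seeing the structures, the forecaster reasoned that a single new carbon-carbon bond would tie the central carbon of the ketene to the central carbon of the carbodiimide. The forecaster pictured a nearly planar closure, in which the lone pair on the linking nitrogen should push toward the carbodiimide carbon while the in-plane system of the ketene should accept at its central carbon. The forecaster thought that both reacting carbons would be electrophilic as cumulene centres, so it reasoned that the drive should come from the nitrogen lone pair and from turning two cumulated systems into a cross-conjugated ring. Against this, the forecaster argued that a small ring with two exocyclic double bonds and an endocyclic imine would be costly to build, and it thought that the stabilisation of the cumulenes would be given up. The forecaster judged that the two methyl groups would change little. The barrier was therefore expected to lie above those of the easy closures to larger rings, but it should stay below that of a conventional thermal closure of this electron count, since the forecaster assumed that no twisting out of plane would be needed. For the forming bond, the forecaster expected a distance inside a mere contact of the two carbons yet still away from the final ring bond, since it reasoned that the cost of the ring would set in only as the bond shortens. From that cost, and from an energy balance that it thought would be roughly even, the forecaster concluded that the transition state would be central.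

Now the structures themselves, as drawn. In `CN=[C:8]=[N:2][C:9](C)=[C:1]=O` the chain runs from C1 through C9 and N2 to C8, so joining its two ends closes a ring of four atoms. C1-C8 forms, and it is the only bond on the path that is new.

The geometry comes next. The optimised saddle point, whose reacting atoms form a ring of four atoms, has a single imaginary frequency of 804i cm-1 and shows C1-C8 measuring 2.16 Å at the transition state. Concerning this distance, the forecast of 2.05 Å for C1-C8 came out 0.11 Å too short, which counts as a hit. Once the ring is closed, the calculation finds C1-C8 measuring 1.55 Å at the product end of the path.

The height of the saddle point needs a convention: what follows is electronic energy at ωB97M-V/def2-TZVP on geometries from B3LYP-D3(BJ)/def2-SVP in the gas phase wherever nothing else is named, with each barrier counted from the minimum at the reactant end of the path. The closure then has a 30.9 kcal/mol barrier in electronic energy above the minimum at the reactant end of the path at ωB97M-V/def2-TZVP//B3LYP-D3(BJ)/def2-SVP in the gas phase. The blind forecast of 27.0 kcal/mol for the barrier in electronic energy above the minimum at the reactant end of the path at ωB97M-V/def2-TZVP//B3LYP-D3(BJ)/def2-SVP in the gas phase came out 3.9 kcal/mol too low. The ring itself comes out with a -5.8 kcal/mol reaction energy in electronic energy between the minima at the two ends of the path at ωB97M-V/def2-TZVP//B3LYP-D3(BJ)/def2-SVP in the gas phase. At this level, that is more downhill than the roughly even energy balance that the forecaster expected.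

The remaining question is where on the path the saddle point stands. The path has a single stage. For what follows, bond orders are Wiberg bond orders in the IAO basis and charges are IAO charges, at B3LYP-D3(BJ)/def2-SVP. The new bond shows a bond order of 0.32 for C1-C8 at the transition state, and C1-C8 has covered 33% of the way to its product bond order. Around the ring, the computed values are a bond order of 1.25 for C1-C9, a bond order of 1.38 for C9-N2 and a bond order of 1.40 for C8-N2. As to position, the blind forecast that the transition state would be central does not hold: the transition state is early.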